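`Fc1ccc([C:4]#[N+:7][CH2-:1])cc1.c1coc([C:2]#[CH:8])n1>>Fc1ccc([C:4]2=[N:7][CH2:1][CH:8]=[C:2]2c2ncco2)cc1`

`CC(C)(C)[C:4]#[N+:7][CH2-:1].c1coc([C:2]#[CH:8])n1>>CC(C)(C)[C:4]1=[N:7][CH2:1][CH:8]=[C:2]1c1ncco1`

Taken from left to right as drawn, the one reaction is a 1,3-dipolar cycloaddition of a nitrile ylide to an alkyne and so is the other.

The 4-fluorophenyl member and the tert-butyl member share the alkyne partner: C2 triple-bonded to C8, an oxazole ring on C2, a hydrogen on C8. They also share the core of the ylide on the left-hand side, a chain of C4, N7 and C1, with a triple bond between C4 and N7, a formal plus charge on N7 and a formal minus charge on C1, a methylene end. Each left-hand side is two separate molecules, the ylide and the alkyne.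

Each right-hand side is one neutral molecule built on a five-membered ring with one nitrogen in it. Its ring atoms in order are C4, N7, C1, C8 and C2, and C2 closes back onto C4.

Two new bonds appear, the same in both members: C4-C2 forms, and C1-C8 forms. C2-C8 is a triple bond on the left and a double bond on the right. The carbon-nitrogen triple bond of the ylide is a double bond on the right, and the formal charges on N7 and C1 are gone.

The one changed group is the substituent on C4: a 4-fluorophenyl ring in the 4-fluorophenyl member, a tert-butyl group in the tert-butyl member. On the left it sits directly on C4, the triple-bonded end of the ylide. On the right it sits directly on C4 again, now a ring carbon, so on both sides the group is attached to an atom whose bonds change.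

Structures are not part of the comparison: reactants and products are the gas-phase ones in both media; lower means further towards the negative; at 1.0 kcal/mol or less apart, two reaction energies are too close to call; the four reaction energies are electronic energies, computed at B3LYP-D3(BJ)/def2-SVP; right-hand side less left-hand side, taken between the separate, relaxed molecules of the two sides: that is either member's reaction energy.

The 4-fluorophenyl member's reaction energy in the gas phase amounts to -95.0 kcal/mol, the tert-butyl member's to -97.1 kcal/mol; the two differ by 2.1 kcal/mol, with the tert-butyl member the lower.

Taken in a conductor-like polarizable continuum model of acetonitrile, the reaction energy is -92.5 kcal/mol in the 4-fluorophenyl member's case and -94.8 kcal/mol in the tert-butyl member's; the two differ by 2.3 kcal/mol, with the tert-butyl member the lower.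

Subtracting the 4-fluorophenyl member's reaction energy from the tert-butyl member's gives the energy of a formal exchange: the tert-butyl member's reaction forwards, the 4-fluorophenyl member's backwards.

Putting the conductor-like model of acetonitrile in place of the gas phase shifts the 4-fluorophenyl member's reaction energy by +2.5 kcal/mol and the tert-butyl member's by +2.3 kcal/mol; the difference reads -2.1 kcal/mol in the gas phase and -2.3 kcal/mol in the conductor-like model of acetonitrile and so changes by 0.2 kcal/mol.

From 187 reactions of this class 175 pairs were formed and counted: signs aside, the median is 1.0 kcal/mol for a reaction energy's shift and 0.3 kcal/mol for a difference's change, and 0.6 kcal/mol bounds the change in eight pairs out of ten; of 99 pairs with a lower member in the gas phase, that member is still the lower in the conductor-like model of acetonitrile in 87, the other one in none, and the call is too close in 12; this pair was itself counted.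

Looking ahead to the next pair of this class, estimate the difference in the conductor-like model of acetonitrile by the one in the gas phase; eight times out of ten the two lie within 0.6 kcal/mol; the ranking is kept in 87 of 99 ranked pairs; for a single reaction energy the median shift is 1.0 kcal/mol, two times the difference's 0.3 kcal/mol or more; what is measured is the change of medium, not the error of the continuum model.

In this pair the difference changes by 0.2 kcal/mol, within the rule's 0.6 kcal/mol; in the gas phase as in the conductor-like model of acetonitrile, the lower reaction energy belongs to the tert-butyl member.

How often such an estimate holds was counted on some computed cases of the class; for further cases it may hold less often.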